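`CC(=O)N[CH2:9][C:6]#[N:3]`

In the reactant, the methylene carbon C9 carries the nitrogen of an acetamide, the cyano carbon C6 and two hydrogens. The reaction as drawn is `CC(=O)N[CH2:9][C:6]#[N:3]>>CC(=O)N[CH2:9][N+:3]#[C-:6]`. The steps of one class all share one pattern of changing bonds between the same elements; in this step a carbon-nitrogen bond forms and a carbon-carbon bond breaks; the members are steps that start from one molecule, taken from two public data sets and computed anew. Of a structure only the changing bonds, and which of them have an atom in common, decide on membership; 10 non-hydrogen atoms is the largest member's size. The reactant is an acetamide whose nitrogen bears one hydrogen and a cyanomethyl group. Its chain of heavy atoms runs from the methyl group through the carbonyl carbon and the amide nitrogen to C9, then C6, then N3, with the carbonyl oxygen as its one branch. C6 and N3 are joined by a triple bond, N3 stands at the end of the chain, and neither atom bears a formal charge. C9 is the atom common to the two changing bonds: C9-C6 breaks and C9-N3 forms in the same step. The product is an isocyanide. Its new C9-N3 bond gives N3 two heavy-atom neighbours, C9 and C6, and a formal positive charge, while C6 is now the terminal atom, bonded to N3 alone and bearing a formal negative charge. On geometries from B3LYP-D3(BJ)/def2-SVP throughout: electronic energies in the gas phase, with barriers from the minimum at the reactant end of the path. This step's barrier reads 54.2 kcal/mol at B3LYP/def2-SVP and 53.6 kcal/mol at B3LYP-D3(BJ)/def2-SVP, a move by -0.6 kcal/mol. In its class, 297 steps computed alike, the same change comes to -0.3 kcal/mol in the median and to between -1.0 kcal/mol and +0.4 kcal/mol in eight of ten: this step lies inside that span. In the median the class hardly moves, by -0.3 kcal/mol: what matters is the allowance; for a next step of this class computed alike, add the class's median to its barrier at B3LYP/def2-SVP and allow 0.7 kcal/mol either way for the barrier at B3LYP-D3(BJ)/def2-SVP: eight of ten or more of the counted steps lay inside. This step's own barriers, 54.2 kcal/mol at B3LYP/def2-SVP and 53.6 kcal/mol at B3LYP-D3(BJ)/def2-SVP, differ by 0.6 kcal/mol; with the median added the sum reads 53.9 kcal/mol and misses by 0.3 kcal/mol: within the allowance. The 297 steps counted include this step.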